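`FC(F)[CH2:9][OH:6].C[C:2](Cc1ccco1)=[O:5]`

Start with what is drawn, and trust nothing else yet. C9 carries the difluoromethyl group, the oxygen O6 with its hydrogen H6, and the hydrogen H9. C2 carries a methyl group, a methylene group joined to a furan ring, and the oxygen O5 by a double bond. The reaction as drawn is `FC(F)[CH2:9][OH:6].C[C:2](Cc1ccco1)=[O:5]>>FC(F)[CH:9]=[O:6].C[C@H:2](Cc1ccco1)[OH:5]`. As drawn, from left to right, this step is an uncatalysed transfer of two hydrogens from an alcohol to a carbonyl group.

The two sides tell which bonds are at stake. H9-C9 breaks and H9-C2 forms. O6-H6 breaks and H6-O5 forms. C9-O6 rises to a double bond, and C2-O5 drops to a single bond.

What could be foretold from this alone? The forecaster pictured both hydrogens moving through one structure, with no intermediate on the way. The forecaster reasoned that the fluorines would make C9 a poor source of hydride and that the step would run uphill overall. It concluded that the transition state would be late. The forecaster argued that the fluorines would make the proton on O6 acidic, and that O5 would be basic enough to accept it. It concluded that O6-H6 would change before H9-C2. The forecaster thought that the fluorines would also push the barrier up.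

Each of these claims needs testing against the atoms. Unless something else is named, barriers are counted from the complex of the two partners and given in electronic energy, in the gas phase, at B3LYP-D3(BJ)/def2-SVP. Throughout, the charges are IAO charges and the bond orders are of Wiberg's kind, in the IAO basis.

Where do H9 and H6 stand near the start of the stretch? Once 2% of the stretch of the path in which the bonds change lies behind, the electronic energy at B3LYP-D3(BJ)/def2-SVP in the gas phase has come to 13.2 kcal/mol above the complex of the two partners; H9-C2 measures 1.91 Å (bond order 0.04), H6-O5 measures 1.61 Å (0.12), H9-C9 measures 1.10 Å (0.89), O6-H6 measures 0.98 Å (0.75).

Where does the transition state lie? The transition state is reached at 47% of the stretch of the path in which the bonds change. The blind forecast that the transition state would be late does not hold: the four forming and breaking bonds have made 54% of their change in bond order at the transition state, on average: by that measure (under 40% early, over 60% late) it is central; where it lies on the way, in per cent of the stretch, is another measure.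

Has H9 let go of C9 any further than it has taken hold of C2? At the transition state, H9-C9 and H9-C2 are about equally far along. And H6, caught between O6 and O5? At the transition state, H6-O5 and O6-H6 are about equally far along.

Do the two new bonds, H6-O5 and H9-C2, change one after the other, or in step? Along the path H6-O5 and H9-C2 change together. What of O6-H6 set against H9-C2? The blind forecast that O6-H6 would change before H9-C2 along the path stays open: the calculation does not settle it. And how many stages does the path have? The forecast that the path would run in one stage holds: along the path the bonds change in one stage.

How high is the summit at the transition state? The calculation gives a 42.5 kcal/mol barrier above the complex of the two partners, in electronic energy at ωB97M-V/def2-TZVP//B3LYP-D3(BJ)/def2-SVP in the gas phase. Along the path itself stands a 36.2 kcal/mol barrier above the complex of the two partners, in electronic energy at B3LYP-D3(BJ)/def2-SVP in the gas phase. The blind forecast of 43.0 kcal/mol for the barrier in electronic energy above the complex of the two partners at B3LYP-D3(BJ)/def2-SVP in the gas phase proved 6.8 kcal/mol too high.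

What remains of H9-C9 and O6-H6 on the far side of that summit? Once 98% of the stretch of the path in which the bonds change lies behind, the electronic energy at B3LYP-D3(BJ)/def2-SVP in the gas phase has come to 22.8 kcal/mol above the complex of the two partners; H9-C2 measures 1.11 Å (bond order 0.85), H6-O5 measures 0.98 Å (0.78), H9-C9 measures 1.81 Å (0.08), O6-H6 measures 1.73 Å (0.08).

The path goes on beyond the point at 98% of that stretch: the energy there is still 10.2 kcal/mol above the minimum at the product end of the path. Last comes a reaction energy that comes to 12.6 kcal/mol between the minima at the two ends of the path, in electronic energy at B3LYP-D3(BJ)/def2-SVP in the gas phase.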